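The molecule as drawn is a five-membered cyclic carbonate: a carbonyl carbon holds two ring oxygens, and two methylene carbons close the ring between them. The whole change is `O=C1O[CH2:7][CH2:1][O:4]1>>O=C(O[CH3:7])[O+:4]=[CH-:1]`.

What has to be known before any number is asked for? Which atom is which. C1 and C7 are the two ring methylene carbons, joined to each other. O4 is the ring oxygen attached to C1, and H1 is a hydrogen on C1. On the product side the ring is gone. C7 has become a methyl group on the other carbonate oxygen, and C1 remains on O4 as a terminal carbon with one hydrogen, drawn with a formal negative charge next to a formally positive O4. Reading the drawing forward, C1-C7 breaks, C1-H1 breaks and C7-H1 forms. The hydrogen goes from one carbon to its neighbour while the link between these carbons is cut. C1, H1 and C7 make up a three-membered ring at the transition state, and O4-C1 lies outside it.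

How far has each of these bonds come at the saddle point, and what happens to O4-C1, drawn single in the ring and double in the open chain?

The Wiberg bond orders (IAO basis, at B3LYP-D3(BJ)/def2-SVP) of the bonds that change, each at the reactant end of the path, at the transition state and at the product end: C7-H1 0.00, 0.54, 0.95; C1-H1 0.95, 0.40, 0.00; C1-C7 0.99, 0.36, 0.00; O4-C1 0.94, 1.17, 1.44.

Is the saddle point truly that of the hydrogen passing from C1 to C7, and which stretch carries the motion across it? On the vibrations, the transition state has a single imaginary frequency of 593i cm-1; of the stretching of the three forming and breaking bonds in that mode C1-H1 makes up the largest share, 54%.

The product is drawn with separated formal charges on O4 and C1. Do the atoms themselves carry anything like that along the path?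

Reactant end of the path, transition state, product end: in that order, the named atoms' IAO charges, at B3LYP-D3(BJ)/def2-SVP, in e: O4 -0.34, -0.27, -0.25; C1 -0.06, -0.14, -0.08; H1 0.15, 0.17, 0.15; C7 -0.06, -0.12, -0.18.

How large is the change on any one of the four atoms during the climb? By the computed charges, no labelled atom's charge moves by as much as 0.10 e on the way to the transition state. And at which part of the path does the change fall? Over the whole step, most of the shift in charge on the named atoms is done by the transition state.

One question remains: what does it cost to cut the bond between the two methylene carbons and pass H1 across in the same step? The calculation gives a barrier in electronic energy above the minimum at the reactant end of the path at ωB97M-V/def2-TZVP//B3LYP-D3(BJ)/def2-SVP in the gas phase that comes to 97.5 kcal/mol.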